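Look at the reaction as drawn, and at what sits on and next to its reacting atoms: `COC(=O)[C@@H]1[C@@H](C(C)=O)[C@@H:9]2[N:4]=[N:5][C@H:3]1[CH:8]=[N:6]2>>COC(=O)[C@@H]1[C@@H](C(C)=O)[CH:9]=[N:6][CH:8]=[CH:3]1.[N:5]#[N:4]`. The step drawn here, read from left to right, is a retro-Diels-Alder loss of dinitrogen from the bridged adduct of an azine and an alkene or allene.

What sits at the reacting carbons? C3 and C9 are the two bridgeheads of the reactant, and each bears one hydrogen. C3 is bonded to the ring carbon that carries the methyl ester group, and C9 is bonded to the ring carbon that carries the acetyl group. Neither group stands on a reacting atom itself; each stands one bond away.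

How is the reactant built? Three bridges of two atoms each join C3 and C9. One is the nitrogen pair, double-bonded, with N5 on C3 and N4 on C9. The second is C8 and N6, also double-bonded, with C8 on C3 and N6 on C9. The third is the pair of ring carbons with the ester and acetyl groups.

Which bonds break? There are two: C3-N5 and N4-C9. The nitrogen pair ends as dinitrogen, `[N:5]#[N:4]`, and N5-N4 rises to a triple bond.

What happens in the bridge of C8 and N6? C3-C8 rises to a double bond, C9-N6 rises to a double bond, and N6-C8 drops to a single bond. What you get is `COC(=O)[C@H]1[CH:3]=[CH:8][N:6]=[CH:9][C@@H]1C(C)=O`, with one six-membered ring that holds N6 as its one nitrogen.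

Measured from the reactant at its lowest located minimum, the two barriers share one level, B3LYP-D3(BJ)/def2-SVP in the gas phase, which also gave geometries and harmonic frequencies; in this class one molecule passes through the saddle point. The zero-point energy is the vibrational energy left at absolute zero; the saddle point's share less the starting point's is added to the electronic barrier. This step's barrier is 7.4 kcal/mol in electronic energy and 5.5 kcal/mol with zero-point energy: a correction of -1.9 kcal/mol. Over 562 counted steps of the class: a median correction of -1.9 kcal/mol, -2.0 kcal/mol to -1.7 kcal/mol for four in five; this step's correction lies inside that range. A margin of 0.2 kcal/mol around the electronic barrier less 1.9 kcal/mol took in at least four in five of these steps: keep it for a further step. Here: 7.4 kcal/mol less 1.9 kcal/mol leaves 5.5 kcal/mol, against 5.5 kcal/mol computed: 0.0 kcal/mol apart, inside the margin.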